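The question: for the step `COC(=O)C[C:9]1=[CH:4][CH:10]=[CH:2][CH2:5][S:1](=O)(=O)[CH2:8]1>>COC(=O)C[C:9](/[CH:4]=[CH:10]\[CH:2]=[CH2:5])=[CH2:8].O=[S:1]=O`, how high is the barrier, how long are the two breaking carbon-sulfur bonds at the transition state, and where on the path does that transition state sit?

At first sight the forecaster judged that sulfur dioxide would leave as a very stable small molecule and that the triene would gain conjugation along its carbon chain. As drawn, from left to right, this step is a cheletropic loss of sulfur dioxide from a 2,7-dihydrothiepine 1,1-dioxide to a hexa-1,3,5-triene whose middle double bond is cis along the chain.

The drawing settles which bonds change. The reactant is a seven-membered ring that holds one sulfur atom and six carbons. Going round it from sulfur, one meets C5, C2, C10, C4, C9 and C8. C5 and C8 are the two ring carbons bonded to S1, and C9 carries the methylene group that bears the ester group. Both C5-S1 and C8-S1 break, and sulfur departs with its two oxygens. As drawn, C5-C2, C10-C4 and C9-C8 each rises to a double bond, while C2-C10 and C4-C9 each drops to a single bond. The carbon chain of the product runs from C5 through C2, C10, C4 and C9 to C8, with the ester side chain still on C9.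

The forecaster argued that the two cleavages should be unequal. It reasoned that the alkyl substituent on C9 would slightly stabilise the double bond developing between C8 and C9, and that the ester group could accept a little electron density through the methylene group. C8-S1 should therefore stretch further than C5-S1 at the transition state. The forecaster expected both bonds to lie beyond a normal single bond yet short of full separation. The forecaster reasoned that a flexible ring and a stable set of products should both ease the barrier. It pictured the sulfur-carbon bonds as partly broken and the triene as partly developed at the transition state, and it concluded that this point would sit central between reactant and product.

Now the calculation, beginning with the energy. Barriers are counted from the reactant at its lowest located minimum; unless something else is named they are given in electronic energy, in the gas phase, at ωB97M-V/def2-TZVP//B3LYP-D3(BJ)/def2-SVP. For the loss of sulfur dioxide the calculation gives a barrier in electronic energy above the reactant at its lowest located minimum at ωB97M-V/def2-TZVP//B3LYP-D3(BJ)/def2-SVP in the gas phase that comes to 37.0 kcal/mol. The blind forecast of 32.0 kcal/mol for the barrier in electronic energy above the reactant at its lowest located minimum at ωB97M-V/def2-TZVP//B3LYP-D3(BJ)/def2-SVP in the gas phase was 5.0 kcal/mol too low. Overall the step carries a 25.0 kcal/mol reaction energy in electronic energy between the separate, relaxed molecules of the two sides at ωB97M-V/def2-TZVP//B3LYP-D3(BJ)/def2-SVP in the gas phase.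

The geometry comes next, one breaking bond at a time. The path begins with a C5-S1 distance of 1.84 Å at the reactant end of the path and reaches a C5-S1 distance of 2.49 Å at the transition state. The forecast of 2.35 Å for C5-S1 was 0.14 Å too short, which counts as a hit. On the other side of sulfur the optimised structures have a C8-S1 distance of 1.85 Å at the reactant end of the path and a C8-S1 distance of 2.27 Å at the transition state. The forecast of 2.50 Å for C8-S1 was 0.23 Å too long. The guess that C8-S1 would stretch further than C5-S1 does not hold: C5-S1 is the longer of the two at the transition state.

The electronic picture of the saddle point remains. Bond orders are Wiberg bond orders in the IAO basis and charges are IAO charges, at B3LYP-D3(BJ)/def2-SVP. For sulfur the charge runs from S1 with a charge of 1.90 e at the reactant end of the path to S1 with a charge of 1.47 e at the transition state. The carbon that S1 holds in the ring at one side runs from C5 with a charge of -0.44 e at the reactant end of the path to C5 with a charge of -0.30 e at the transition state. At the other side the values are C8 with a charge of -0.45 e at the reactant end of the path and C8 with a charge of -0.35 e at the transition state.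

Along the carbon chain the saddle point has C5-C2 with a bond order of 1.56, C10-C4 with a bond order of 1.52 and C9-C8 with a bond order of 1.43. Beside these stand C2-C10 with a bond order of 1.31 and C4-C9 with a bond order of 1.31. At sulfur itself, the bond order of C8-S1 at the transition state, 0.33, is larger than that of C5-S1, 0.21. Along the path the bonds change in one stage. C5-S1 has covered 71% of the way to its product bond order at the transition state, and C8-S1 has covered 57% of the way to its product bond order. The two breaking bonds have made 64% of their change in bond order on average. On the position of the saddle point along the path, the blind forecast that the transition state would be central does not hold: the saddle point is late.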